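How far apart do two kinds of calculation put the barrier of this step, and what should I allow for on the next step of its class?

Let us begin with what the drawing itself tells us: `CC(C)(C)[N+:1](=[CH2:9])[O-:4].CO[C:7]#[CH:6]>>CO[C:7]1=[CH:6][O:4][N:1](C(C)(C)C)[CH2:9]1`. As drawn, from left to right, this step is a 1,3-dipolar cycloaddition of a nitrone to an alkyne.

Take the nitrone, `[CH2:9]=[N+:1]([O-:4])C(C)(C)C`, and look at what sits on its reacting atoms. N1 carries a tert-butyl group and a formal positive charge. It is doubly bonded to C9 and singly bonded to O4, which carries a formal negative charge. C9 is a plain methylene end with two hydrogens and no substituent of its own, and O4 is bonded to N1 alone. The one group on this stretch of three atoms is thus the tert-butyl group on N1.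

Now the alkyne, `[CH:6]#[C:7]OC`. Its triple bond joins C7 and C6. C7 carries a methoxy group through the oxygen, and C6 carries one hydrogen, so the alkyne is terminal.

Next, the bonds. Two bonds form: C9-C7 joins the methylene end of the nitrone to the methoxy-bearing carbon of the alkyne, and O4-C6 joins the nitrone oxygen to the hydrogen-bearing carbon. C9-N1 drops to a single bond, and C7-C6 drops to a double bond. At the saddle point the reacting atoms form a ring of five atoms.

The product, `CO[C:7]1=[CH:6][O:4][N:1](C(C)(C)C)[CH2:9]1`, has a new five-membered ring of N1, O4, C6, C7 and C9, with no formal charges left: N1 bears the tert-butyl group, C9 its two hydrogens, C7 the methoxy group and C6 its hydrogen.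

Barriers from the separated molecules, in electronic energy, in the gas phase, on geometries optimised at B3LYP-D3(BJ)/def2-SVP. At B3LYP/def2-SVP this step's barrier is 14.8 kcal/mol, at B3LYP-D3(BJ)/def2-SVP 8.7 kcal/mol: a move by -6.1 kcal/mol. Eight of ten of the 194 steps of its class computed alike show a move between -9.1 kcal/mol and -6.1 kcal/mol, with a median of -7.7 kcal/mol: this step lies at the upper edge of that span. What to allow for on a next step of this class computed alike: 1.6 kcal/mol around the barrier at B3LYP/def2-SVP with the class's median added, as in eight of ten or more of these steps. This step's own sum, 7.1 kcal/mol, misses its barrier at B3LYP-D3(BJ)/def2-SVP by 1.6 kcal/mol: within the allowance.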